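In `C=C[N:8]=[N+:2]=[N-:5].COC(=O)CC[C:9]#[CH:3]>>C=C[n:8]1[n:2][n:5][cH:3][c:9]1CCC(=O)OC` two bonds have to be made and none has to be broken: N8-C9 joins the substituted nitrogen of the azide to the substituted carbon of the alkyne, and N5-C3 joins the terminal nitrogen of the azide to the terminal carbon of the alkyne. The azide is vinyl azide, a chain of three nitrogens in which N8 carries the vinyl group, the central N2 has a formal positive charge and the end atom N5 has a formal negative charge. The alkyne is a methyl ester: C3 bears one hydrogen, and C9 bears a chain of two methylene groups that ends in the ester group. C9-C3, a triple bond in the alkyne, is a bond of the new ring in the product. That product is a triazole, with a new ring of five atoms. In it N8 bears the vinyl group and is bonded to N2 and C9, N5 is bonded to N2 and C3, and the formal charges are gone. This reaction's class has a card (the numbers of one class's reactions, counted together), which rests on 52 reactions of our own computing; each is, as drawn, a 1,3-dipolar cycloaddition of an azide to an alkyne; all of them pair an azide with a terminal alkyne; of each the card counts the path that bonds the substituted carbon of the alkyne to the substituted nitrogen of the azide. What changes across the card's reactions: the group on the azide's nitrogen and the group on the methylene carbon beside a terminal triple bond; apart from that they are drawn alike. Electronic energies throughout, at ωB97M-V/def2-TZVP//B3LYP-D3(BJ)/def2-SVP in the gas phase; barriers are measured from the separated molecules. On the card the middle eight tenths of the barriers run from 16.4 kcal/mol to 19.3 kcal/mol, around a median of 18.0 kcal/mol. For a member left out, the estimate by the others' median lies 1.1 kcal/mol from its calculated barrier on the mean; it comes within two kcal/mol for 88% of the members. For this reaction the estimate, the median of the other members, is 18.0 kcal/mol. Computed, this reaction's barrier comes to 19.7 kcal/mol. Against the card's middle eight tenths this barrier lies over the span's upper end. Estimate and calculation lie 1.7 kcal/mol apart, the estimate too low; on the mean the card errs by 1.1 kcal/mol, so this miss is the larger. At the saddle point, for N8-C9 eight of ten of the card's reactions have 2.20 Å to 2.25 Å, the card estimates 2.23 Å, and the calculation gives 2.24 Å; for N5-C3 eight of ten of the card's reactions have 2.10 Å to 2.16 Å, the card estimates 2.12 Å, and the calculation gives 2.11 Å. Which of the two forming bonds is the longer, the estimate has right: N8-C9.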